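`[H]/N=[C:2]1/C(C)O/[C:5](=[CH:1]\C)[CH2:8]1`

Notes to self: read the drawing before anything else. C2 carries the imine nitrogen with its hydrogen, and it has the methyl-bearing ring carbon on one side and the methylene C8 on the other. C8 is joined to C5, and C5 carries the ring oxygen plus an exocyclic double bond to C1. C1 carries a methyl group and one hydrogen. The ring has five members: C2, the methyl-bearing carbon, the oxygen, C5 and C8. The step as drawn: `[H]/N=[C:2]1/C(C)O/[C:5](=[CH:1]\C)[CH2:8]1>>[H]/N=[C:2]1/C(C)O[C:5](=[CH2:8])[CH:1]1C`.

Bonds to track: C2-C1 forms and C8-C2 breaks. C8-C5 rises to a double bond and C5-C1 drops to a single bond. So C1 takes the ring place of C8, the ring stays five-membered, and C8 becomes a terminal methylene on C5. C2 moves across the three-carbon unit C8, C5, C1.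

The forecaster pictured a stretched arrangement for this shift. The forecaster reasoned that C8-C2 would have to be almost severed before the new bond offered any compensation. The forecaster concluded that the barrier would be the price of that severing. C8-C2 should therefore change before C2-C1. The forecaster expected the two minima to lie close in energy, and it reasoned that the transition state would sit midway between them. The migrating carbon should never settle into an intermediate, so the forecaster expected a single continuous stage.

On to the path. What follows is electronic energy at B3LYP-D3(BJ)/def2-SVP in the gas phase wherever nothing else is named, with each barrier counted from the minimum at the reactant end of the path. For the bonds, by bond order is meant the Wiberg bond order in the IAO basis, by charge the IAO charge.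

Take C2-C1 and C8-C2 at a point on the climb. 26% into the stretch of the path in which the bonds change, the electronic energy at B3LYP-D3(BJ)/def2-SVP in the gas phase stands at 63.7 kcal/mol above the minimum at the reactant end of the path; C2-C1 is 2.50 Å long (bond order 0.10), C8-C2 is 1.95 Å long (0.73).

Where does the transition state lie? The transition state comes at 49% of the stretch of the path in which the bonds change. The blind forecast that the transition state would be central holds: the two forming and breaking bonds have made 50% of their change in bond order at the transition state, on average: by that measure (under 40% early, over 60% late) it is central; where it lies on the way, in per cent of the stretch, is another measure.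

Do these two bonds change together or one after the other? The blind forecast that C8-C2 would change before C2-C1 along the path holds: along the path C2-C1 lags behind C8-C2. Along the stretch, C8-C2 is half changed at 40% of the stretch of the path in which the bonds change, and C2-C1 is half changed at 58% of that stretch.

How high is the climb to that transition state? The calculation arrives at a barrier of 95.1 kcal/mol in electronic energy above the minimum at the reactant end of the path at ωB97M-V/def2-TZVP//B3LYP-D3(BJ)/def2-SVP in the gas phase. The path's own figure is a barrier of 90.5 kcal/mol in electronic energy above the minimum at the reactant end of the path at B3LYP-D3(BJ)/def2-SVP in the gas phase. The blind forecast of 44.0 kcal/mol for the barrier in electronic energy above the minimum at the reactant end of the path at B3LYP-D3(BJ)/def2-SVP in the gas phase came out 46.5 kcal/mol too low.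

Now C8-C2 and C2-C1 again. 50% into the stretch of the path in which the bonds change, the electronic energy at B3LYP-D3(BJ)/def2-SVP in the gas phase stands at 90.4 kcal/mol above the minimum at the reactant end of the path; C2-C1 is 2.24 Å long (bond order 0.31), C8-C2 is 2.24 Å long (0.28). The point at 50% of that stretch is not the path's end: its energy stands 90.7 kcal/mol above the minimum at the product end of the path. The step has a reaction energy of -0.3 kcal/mol in electronic energy between the minima at the two ends of the path at B3LYP-D3(BJ)/def2-SVP in the gas phase.

And the shape of the path? The blind forecast that the path would run in one stage holds: the path runs in one stage.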